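Exam question: for the step `O=C1CC[N+:3](=[CH2:4])[N-:1]1.CCOC(=O)C[C:2]#[CH:5]>>CCOC(=O)C[C:2]1=[CH:5][N:1]2C(=O)CC[N:3]2[CH2:4]1`, trace the path from the reactant end to the product end and state the barrier and the position of the transition state.

Two bonds have to be made, C4-C2 and N1-C5, and none breaks outright. C4-N3 drops to a single bond. C2-C5 is drawn triple in the alkyne and double in the product.

The atoms come from two molecules. In `[CH2:4]=[N+:3]1CCC(=O)[N-:1]1` a five-membered ring holds a carbonyl group, two methylene groups and two adjacent nitrogens. N3 carries the formal positive charge and a double bond to C4, a methylene end outside the ring. N1 carries the formal negative charge and is bonded to N3 and to the carbonyl carbon. In `[CH:5]#[C:2]CC(=O)OCC` C5 is the terminal alkyne carbon with its hydrogen, and C2 bears a methylene group that leads on to the ethyl ester group. The drawing pairs C4 with C2 and N1 with C5, so the atoms C4, N3, N1, C5 and C2 close a new ring. In `CCOC(=O)C[C:2]1=[CH:5][N:1]2C(=O)CC[N:3]2[CH2:4]1` N1 is bonded to C5 and C4 to C2, with the carbonyl carbon still on N1. That product has two five-membered rings sharing the nitrogen-nitrogen bond.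

As drawn, from left to right, this step is a 1,3-dipolar cycloaddition of an azomethine imine to an alkyne. The path has a single stage.

What follows is electronic energy at B3LYP-D3(BJ)/def2-SVP in the gas phase, with each barrier counted from the complex of the two partners, wherever nothing else is named. The bond orders are of Wiberg's kind, in the IAO basis and the charges are IAO charges.

The pairs to watch are C4 with C2 and N1 with C5. In the calculation, at 26% of the stretch of the path in which the bonds change, the electronic energy at B3LYP-D3(BJ)/def2-SVP in the gas phase is 12.8 kcal/mol above the complex of the two partners, with C4-C2 at 2.37 Å (bond order 0.19), N1-C5 at 2.32 Å (0.18).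

Where does the transition state lie on the stretch that makes C4-C2 and N1-C5? The transition state comes at 38% of the stretch of the path in which the bonds change.

How high is the barrier? The calculation gives a barrier of 14.4 kcal/mol at B3LYP-D3(BJ)/def2-SVP in the gas phase, in electronic energy, above the complex of the two partners. Beside it stands a barrier of 17.0 kcal/mol at ωB97M-V/def2-TZVP//B3LYP-D3(BJ)/def2-SVP in the gas phase, in electronic energy, above the complex of the two partners.

How far have the bond changes come at the transition state? Judged by how far the bond changes have come at the transition state, 30% on average (under 40% early, over 60% late), the transition state is early; the per cent of the stretch says where it lies on the way, which is another measure.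

The bonds to look at next are C4-C2 and N1-C5. At 76% of the stretch of the path in which the bonds change, the electronic energy at B3LYP-D3(BJ)/def2-SVP in the gas phase is 13.2 kcal/mol below the complex of the two partners, with C4-C2 at 1.68 Å (bond order 0.88), N1-C5 at 1.81 Å (0.77). At 76% of that stretch the path is not yet at its end: the energy there lies 38.1 kcal/mol above the minimum at the product end of the path. The calculation puts the whole step at a -51.3 kcal/mol reaction energy at B3LYP-D3(BJ)/def2-SVP in the gas phase, in electronic energy, between the minima at the two ends of the path.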